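Which bonds have to be made and broken in `COC(=O)[N-:8]/[N+:9](C)=[N:2]/C.c1coc([C:1]#[CH:6])n1>>COC(=O)[N:8]1[N:9](C)[N:2](C)[C:1](c2ncco2)=[CH:6]1`, and what barrier does the calculation give the step? As drawn, from left to right, this step is a 1,3-dipolar cycloaddition of an azimine to an alkyne. Two bonds have to be made, N2-C1 and N8-C6. No bond has to be broken outright: the N2-N9 double bond drops to a single bond, and C1-C6, a triple bond in the alkyne, stands as a double bond in the product. The azimine `C/[N:2]=[N+:9](\C)[N-:8]C(=O)OC` is a chain of three nitrogen atoms, N8, N9 and N2. N8 bears the formal negative charge and a methoxycarbonyl group, and N9, the middle atom, bears the formal positive charge and a methyl group. N2 carries a second methyl group. The alkyne `[CH:6]#[C:1]c1ncco1` is a terminal one: C6 bears a hydrogen atom, and C1 bears an oxazole ring, joined through the ring carbon that lies between its oxygen atom and its nitrogen atom. The two ends of the chain bind the two ends of the triple bond: the methyl-bearing N2 binds C1, the carbon with the oxazole ring, and the methoxycarbonyl-bearing N8 binds C6, the carbon with the hydrogen atom. In the product `COC(=O)[N:8]1[CH:6]=[C:1](c2ncco2)[N:2](C)[N:9]1C`, free of formal charges, the atoms N8, N9, N2, C1 and C6 make up a five-membered ring with three nitrogen atoms in a row. One level serves throughout, B3LYP-D3(BJ)/def2-SVP, and the energies are electronic; no structure was relaxed in a solvent model: each such model acts on the gas-phase geometries as they are; a barrier is counted from the separated molecules. This step's barrier is 6.9 kcal/mol in a conductor-like polarizable continuum model of acetonitrile and 5.5 kcal/mol in the SMD (solvation model based on density) continuum model of acetonitrile; that makes a shift of -1.4 kcal/mol. Taking the 418 counted steps of the class together, this change of model moves the barrier by -1.0 kcal/mol in the median; -1.5 kcal/mol to -0.5 kcal/mol covers eight of ten steps; this step, itself counted, lies within that span. Should a further step of the class come up, the barrier in the SMD model of acetonitrile is estimated as the one in the conductor-like model of acetonitrile less 1.0 kcal/mol; the margin on that is 0.5 kcal/mol (so far does the span reach from its median); the margin speaks of the shift alone and leaves open whether either model is right. With this step's own numbers the rule reads 6.9 kcal/mol less 1.0 kcal/mol, or 5.9 kcal/mol, beside 5.5 kcal/mol computed in the SMD model of acetonitrile, a distance of 0.4 kcal/mol, inside the margin; had nothing been taken off, 1.4 kcal/mol would lie between the two. On the same geometries the more reliable ωB97M-V/def2-TZVP puts this step's gas-phase barrier 8.1 kcal/mol higher than B3LYP-D3(BJ)/def2-SVP does.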